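A: Which groups sit next to the metal in this step?

B: `[RhH:1]<-1(<-[CH2:2]=[CH:3]1CSc1c2C(CCCc2c(s1)C(=O)OCC)=O)(<-[C-]#[O+])(<-[C-]#[O+])<-[P:5](C(C)C)(C(C)C)C(C)C>>[Rh:1](<-[C-]#[O+])(<-[P:5](C(C)C)(C(C)C)C(C)C)([C@H:3]([CH3:2])CSc1c2c(CCCC2=O)c(C(=O)OCC)s1)<-[C-]#[O+]` At the start Rh1 holds triisopropylphosphine and two carbon monoxide ligands. The alkene and the hydrogen H1 also sit on Rh1, and C3 carries a methylene that leads through sulfur to a thiophene with a fused ring ketone and an ethyl ester.

A: What happens to those groups in the step?

B: The drawing shows an insertion of an alkene into a rhodium-hydrogen bond that gives the branched alkyl. By the drawing, C2-H1 forms, and Rh1-H1 and Rh1-C2 break.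

A: Where do the numbers come from?

B: Behind both energies and geometries stands OrbMol v2, which is a neural network potential. The forecast came first, though.

A: What did it reason?

B: The forecaster saw a note on the starting form, the drawing and the kind of step, and no number. It reasoned that the first cost of the climb lay in bringing the alkene into line with the metal-hydrogen bond, which weakened back-donation from the metal, before the hydrogen crossed within a closed array of metal, hydrogen and both alkene carbons. It judged the hydride not especially rich beside two strongly accepting carbonyls, but the alkene only modestly held, and it settled on a moderate climb. It added a little for placing the metal on the substituted carbon C3, where the side chain came near the bulky phosphine, and it gave the remote thiophene ketone almost no role beyond some dispersion contact with the isopropyl groups. It weighed the new carbon-hydrogen and metal-carbon bonds against the lost metal-hydride and alkene pi bonds, took much of that gain back for the lost coordination site and the crowded secondary alkyl, and arrived at a mildly downhill step. It pictured a fairly early to central saddle point with an agostic look, the metal-hydrogen bond stretched only a little and the forming carbon-hydrogen bond still long.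

A: How was the start set up for the calculation?

B: At the start the alkene lies across the line from Rh1 to H1, so its turn is part of the climb. One arrangement of the ligands was computed.

A: And the energies?

B: OrbMol v2 approximates ωB97M-V/def2-TZVPD, and a small network trained at that level on similar steps corrected its electronic energies.

A: On what footing do they stand?

B: The scale is gas-phase electronic energy, from the first minimum. The path crosses a saddle point 13.6 kcal/mol above the start. The barrier is that of one starting conformer. The second minimum sits 6.2 kcal/mol below the first, and the end then faces a barrier of 19.8 kcal/mol for the way back. The guess for the barrier, 12.0 kcal/mol, lay 1.6 kcal/mol too low. The guess for end minus start, -4.0 kcal/mol, ended up 2.2 kcal/mol too high.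

A: What do those energies leave out?

B: The electronic energies hold no zero-point energy, while a hydrogen moves in this step.

A: What does the saddle point look like?

B: Rh1-H1 is 1.55 Å at the start and 1.62 Å at the saddle. On Rh1-H1 at the saddle the forecaster offered 1.65 Å, which is 0.03 Å too long. C2-H1 is 1.59 Å in the transition state and 1.09 Å at the end. The guess for C2-H1 at the saddle, 1.70 Å, was 0.11 Å too long. Rh1-C2 is 2.26 Å at the saddle, and Rh1-C3 is 2.16 Å at the saddle point. At the transition state the angle C3-Rh1-H1 comes to 78°.

A: What do the alkene carbons and the phosphine do along the path?

B: C3-C2 is 1.40 Å at the start, 1.42 Å in the transition state and 1.54 Å at the end. Rh1-P5 is 2.42 Å at the start and 2.34 Å in the transition structure.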